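A: Start at the sulfur. In `COC(=O)[C:6]1=[CH:2][CH:3]=[CH:8][CH2:1][S:7]1` a six-membered ring holds S7 and five carbons, and S7 is bonded to two of those carbons: C1, a methylene carbon, and C6, which bears the methoxycarbonyl group.

B: And the rest of the ring?

A: C6 is double-bonded to C2, C2 is singly bonded to C3, C3 is double-bonded to C8, and C8 is singly bonded to C1. C2, C3 and C8 each carry one hydrogen.

B: What happens to that ring?

A: Here is the reaction as drawn: `COC(=O)[C:6]1=[CH:2][CH:3]=[CH:8][CH2:1][S:7]1>>COC(=O)[C:6](/[CH:2]=[CH:3]\[CH:8]=[CH2:1])=[S:7]`. S7-C1 breaks and the ring opens to a chain. S7-C6 rises to a double bond, C1-C8 rises to a double bond and C3-C2 rises to a double bond, while C8-C3 drops to a single bond and C2-C6 drops to a single bond.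

B: Where does that leave the atoms?

A: The carbons now run as an open chain from C6 through C2, C3 and C8 to C1, and C1 is a terminal methylene. C6 keeps its group from start to finish, and it is the carbon that ends double-bonded to S7.

B: Does any member put a group on C1?

A: None does. C1 is a methylene carbon in all five members, and S7 carries nothing beyond its two ring bonds. The members differ only in the group on C6. The atom that joins this group to the ring stands two bonds from S7 and three bonds from C1.

B: Then sort them by what touches C6.

A: Three members have a benzene ring bonded directly to C6: `Clc1cccc([C:6]2=[CH:2][CH:3]=[CH:8][CH2:1][S:7]2)c1`, `N#Cc1ccc([C:6]2=[CH:2][CH:3]=[CH:8][CH2:1][S:7]2)cc1` and `COc1ccc([C:6]2=[CH:2][CH:3]=[CH:8][CH2:1][S:7]2)cc1`. In the 3-chlorophenyl member the chlorine sits meta to C6, and in the 4-cyanophenyl and 4-methoxyphenyl members the substituent sits para. The methoxycarbonyl member puts the ester carbonyl carbon on C6. The (trimethylsilyl)methyl member, `C[Si](C)(C)CC1=CC=CCS1`, puts a methylene carbon there, with the silicon atom one bond beyond it.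

B: From the drawings alone, what order of barriers would one guess?

A: The forecaster reasoned that the barrier should depend on how well each group copes with thiocarbonyl character developing at C6. The forecaster expected that a group pushing electron density into C6 would lower the barrier and that a group pulling density away would raise it. The forecaster judged that the 4-methoxyphenyl group would give the lowest barrier through donation from its para position. The (trimethylsilyl)methyl group should come next, with its carbon-silicon bond acting as a good donor one atom away from C6. The forecaster reasoned that the 3-chlorophenyl group would follow as a mild acceptor with only a slight penalty. The forecaster thought that the methoxycarbonyl group would come above that, withdrawing from C6 and buying back part of the cost through conjugation with the forming thiocarbonyl. The 4-cyanophenyl group was expected to withdraw strongly through its para position with nothing to offset it, and the forecaster expected that it would have the highest barrier of all.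

B: Which energies are we speaking of?

A: What follows is electronic energy at ωB97M-V/def2-TZVP on geometries from B3LYP-D3(BJ)/def2-SVP in the gas phase wherever nothing else is named, with each barrier counted from the reactant at its lowest located minimum.

B: Then the barriers.

A: The blind forecast that the barriers would rise in the order the 4-methoxyphenyl member, the (trimethylsilyl)methyl member, the 3-chlorophenyl member, the methoxycarbonyl member and the 4-cyanophenyl member does not hold: in rising order of the barrier in electronic energy above the reactant at its lowest located minimum at ωB97M-V/def2-TZVP//B3LYP-D3(BJ)/def2-SVP in the gas phase: the (trimethylsilyl)methyl member, 31.9 kcal/mol; the 4-methoxyphenyl member, 33.2 kcal/mol, and the 3-chlorophenyl member, 33.8 kcal/mol, and the 4-cyanophenyl member, 34.1 kcal/mol, about the same; the methoxycarbonyl member, 35.8 kcal/mol.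

B: And the width of the series?

A: The calculation finds a range of 3.9 kcal/mol between the lowest and the highest value of the barrier in electronic energy above the reactant at its lowest located minimum at ωB97M-V/def2-TZVP//B3LYP-D3(BJ)/def2-SVP in the gas phase in the series.

B: Which quantity goes beside those values?

A: The products come next. In rising order of the reaction energy in electronic energy between the reactant and the product, each at its lowest located minimum at ωB97M-V/def2-TZVP//B3LYP-D3(BJ)/def2-SVP in the gas phase: the (trimethylsilyl)methyl member, 18.5 kcal/mol, and the 4-methoxyphenyl member, 19.0 kcal/mol, about the same; the 3-chlorophenyl member, 20.2 kcal/mol; the 4-cyanophenyl member, 21.5 kcal/mol; the methoxycarbonyl member, 25.3 kcal/mol.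

B: Does the reaction energy go along with the barrier here?

A: Among the five members, in every pair that differs in both, the lower barrier in electronic energy above the reactant at its lowest located minimum at ωB97M-V/def2-TZVP//B3LYP-D3(BJ)/def2-SVP in the gas phase goes with the lower reaction energy between the reactant and the product, each at its lowest located minimum; in one further pair the barrier differs though the reaction energy does not.

B: Now the saddle point itself.

A: The charges are IAO charges and the bond orders are of Wiberg's kind, in the IAO basis, at B3LYP-D3(BJ)/def2-SVP. The transition state is late in all five members.

B: How long is the breaking bond there?

A: The optimised structures show S7-C1 at 2.60 Å at the transition state of the (trimethylsilyl)methyl member, S7-C1 at 2.62 Å at the transition state of the 4-methoxyphenyl member and S7-C1 at 2.62 Å at the transition state of the 3-chlorophenyl member. Alongside them stand S7-C1 at 2.61 Å at the transition state of the 4-cyanophenyl member and S7-C1 at 2.64 Å at the transition state of the methoxycarbonyl member.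

B: And the atoms at its two ends, beginning with the carbon?

A: The calculation places -0.21 e on C1, -0.21 e on C1 at the transition state of the 3-chlorophenyl member and -0.21 e on C1 at the transition state of the 4-methoxyphenyl member. With them go -0.20 e on C1 at the transition state of the 4-cyanophenyl member and -0.21 e on C1 at the transition state of the (trimethylsilyl)methyl member.

B: Now the sulfur.

A: Here the structures carry -0.10 e on S7, -0.09 e on S7 at the transition state of the 4-methoxyphenyl member and -0.07 e on S7 at the transition state of the 3-chlorophenyl member. Beside those come -0.06 e on S7 at the transition state of the 4-cyanophenyl member and -0.01 e on S7 at the transition state of the methoxycarbonyl member.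

B: Does the charge on S7 go along with the barrier?

A: Among the five members, in every pair that differs in both, the lower barrier in electronic energy above the reactant at its lowest located minimum at ωB97M-V/def2-TZVP//B3LYP-D3(BJ)/def2-SVP in the gas phase goes with the more negative charge on S7 at the transition state; in one further pair the barrier differs though that charge does not.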